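`C[CH:2]=[N+:4]=[N-:9].C[C:8](C)=[N:3]C1CC1`

Five atoms make up the ring in which the bonds change: C2, N4 and N9 from one partner, C8 and N3 from the other. The step as drawn is `C[CH:2]=[N+:4]=[N-:9].C[C:8](C)=[N:3]C1CC1>>C[C@@H:2]1[N:4]=[N:9][N:3](C2CC2)[C:8]1(C)C`. As drawn, from left to right, this step is a 1,3-dipolar cycloaddition of a diazo compound to an imine.

The diazo partner, `C[CH:2]=[N+:4]=[N-:9]`, is a chain of three atoms. C2 carries a methyl group and one hydrogen and is double-bonded to N4, which bears the formal positive charge. N4 is double-bonded to N9, the terminal nitrogen, which bears the formal negative charge. The imine partner, `C[C:8](C)=[N:3]C1CC1`, has its carbon-nitrogen double bond between C8 and N3. C8 carries two methyl groups, and N3 carries a three-membered carbon ring.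

The two ends of the chain meet the two ends of that double bond. C2 joins C8 and N9 joins N3, so two bonds form and a ring of five atoms closes in `C[C@@H:2]1[N:4]=[N:9][N:3](C2CC2)[C:8]1(C)C`, with C2, N4, N9, N3 and C8 in that sequence around it. C2-N4 drops to a single bond, and so does C8-N3. The formal charges are gone in the drawn ring, and N3 and C8 are neighbours in it, so the three-membered ring and the two methyl groups stand on adjacent atoms.

The setting, unless another is named: electronic energy, B3LYP-D3(BJ)/def2-SVP, the gas phase, with a barrier measured from the complex of the two partners. Throughout, the bond orders are of Wiberg's kind, in the IAO basis and the charges are IAO charges.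

How far apart do C2 and C8, and N9 and N3, stand near the start of the stretch in which the bonds change? 1% of the way along the stretch of the path in which the bonds change, the electronic energy at B3LYP-D3(BJ)/def2-SVP in the gas phase lies 11.7 kcal/mol above the complex of the two partners; C2-C8 measures 2.62 Å (bond order 0.06), N9-N3 measures 2.55 Å (0.04).

Where does the transition state lie? 38% of the stretch of the path in which the bonds change lies before the transition state.

And judged by the two forming bonds, what kind of transition state is this? Early or late is judged here by the bond orders: on average the two forming bonds have come 35% of their way at the transition state (early under 40%, late over 60%), which makes it early; the place on the way, in per cent of the stretch, is a second measure.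

How high does it stand? The calculation finds a barrier that comes to 23.2 kcal/mol above the complex of the two partners, in electronic energy at B3LYP-D3(BJ)/def2-SVP in the gas phase. Beside it stands a barrier that comes to 24.7 kcal/mol above the complex of the two partners, in electronic energy at ωB97M-V/def2-TZVP//B3LYP-D3(BJ)/def2-SVP in the gas phase.

Along the path the bonds change in one stage. The bonds to watch from here on are C2-C8 and N9-N3, the two that the drawing adds.

What do C2-C8 and N9-N3 measure beyond the transition state? 75% of the way along the stretch of the path in which the bonds change, the electronic energy at B3LYP-D3(BJ)/def2-SVP in the gas phase lies 3.9 kcal/mol above the complex of the two partners; C2-C8 measures 1.65 Å (bond order 0.89), N9-N3 measures 1.81 Å (0.74). At 75% of that stretch the path is not yet at its end: the energy there lies 24.1 kcal/mol above the minimum at the product end of the path. The calculation gives a reaction energy that comes to -20.2 kcal/mol between the minima at the two ends of the path, in electronic energy at B3LYP-D3(BJ)/def2-SVP in the gas phase.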